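`[H]/[N:3]=[CH:9]/OC.C[CH:7](N)[NH2:8]`

For a hydrogen exchange between two small nitrogen compounds, how far apart do two levels of theory place the barrier, and what is to be allowed for on a next step of its class? In the imine, C9 carries a methoxy group and one hydrogen and is double-bonded to N3, which carries one hydrogen; in the diamine, C7 carries a methyl group, an amino group and H7 and is singly bonded to N8, which carries H8 and one further hydrogen: `[H]/[N:3]=[CH:9]/OC.C[CH:7](N)[NH2:8]>>[H]/[N:8]=[C:7](\C)N.CO[CH2:9][NH2:3]`. The class of this step gathers steps that start from two molecules, drawn from a public data set and recomputed alike, in each of which, as here, a carbon-hydrogen bond forms, a hydrogen-nitrogen bond forms, a carbon-hydrogen bond breaks, a hydrogen-nitrogen bond breaks, a carbon-nitrogen single bond becomes a double bond and a carbon-nitrogen double bond becomes a single bond. In the steps of one class the same bonds change and the same ones share an atom; the members have at most 9 non-hydrogen atoms. Two hydrogens change partners. H7 passes from carbon to carbon: C7-H7 breaks and H7-C9 forms. H8 passes from nitrogen to nitrogen: N8-H8 breaks and H8-N3 forms. In the imine, C9-N3 drops to a single bond; in the diamine, C7-N8 rises to a double bond. At the saddle point, C7, H7, C9, N3, H8 and N8 form a ring of six atoms. The diamine has become an amidine, in which C7 is double-bonded to N8, now bearing one hydrogen. The imine has become an amine, in which C9 bears two hydrogens, the former H7 among them, and N3 bears two, the former H8 among them. The geometries come from B3LYP-D3(BJ)/def2-SVP; the barriers, electronic energies in the gas phase, count from the separated molecules. Between B3LYP/def2-SVP and B3LYP-D3(BJ)/def2-SVP this step's barrier moves by -5.5 kcal/mol: from 40.9 kcal/mol to 35.4 kcal/mol. In its class, 33 steps computed alike, the same change comes to -5.6 kcal/mol in the median and to between -6.7 kcal/mol and -4.8 kcal/mol in eight of ten: this step lies inside that span. The rule to carry over to a next step of this class computed alike: barrier at B3LYP/def2-SVP plus the class's median gives the barrier at B3LYP-D3(BJ)/def2-SVP, within 1.1 kcal/mol for eight of ten or more of the steps counted. Taken as it is, this step's barrier at B3LYP/def2-SVP misses the one at B3LYP-D3(BJ)/def2-SVP by 5.5 kcal/mol; with the median added it reads 35.3 kcal/mol and misses by 0.1 kcal/mol: within the allowance. The 33 steps counted include this step.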